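The case under discussion is `c1c2sc(C[N:5](Cc3ccc(C(O)=O)cc3)CCC[CH2:6][Br:2])cc2c(cc1)-c1ccc2ccccc2c1>>c1c(sc2cccc(c12)-c1cc2c(cc1)cccc2)C[N+:5]1(Cc2ccc(cc2)C(=O)O)CCC[CH2:6]1.[Br-:2]`. The drawn structures say a good deal about the surroundings of the reacting atoms. In the reactant, N5 is an amine nitrogen with three carbon substituents. One is a methylene group on a benzene ring that carries a carboxylic acid group in the para position. Another is a methylene group on the thiophene ring of a benzothiophene, which itself bears a naphthyl group. The third is a chain of four carbons terminating in C6, a methylene carbon bearing Br2. Neither aromatic unit sits directly on N5 or on C6: a methylene group separates each from the nitrogen. In the products, N5 carries four carbon substituents and a positive formal charge, and bromide stands apart as an anion. The organic product holds a five-membered ring.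

The drawing shows a cyclisation in which an amine expels bromide from its own chain.

N5-C6 forms and C6-Br2 breaks. The discussion here is confined to this one step as drawn, and three questions are open. How long are these two bonds at the saddle point? How far has each changed there? And how high is the barrier to making a cation and an anion from one neutral molecule?

The optimised structures give a C6-Br2 length of 1.95 Å at the reactant end, against N5-C6 at 2.00 Å and C6-Br2 at 2.54 Å in the transition state. For the new ring, the calculation yields N5-C6 measuring 1.53 Å at the product end of the path.

The Wiberg bond orders are those of GFN2-xTB. The two bonds carry an N5-C6 bond order of 0.36 in the transition state and a C6-Br2 bond order of 0.52.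

The remaining questions concern energy. The origin of structures and energies is OrbMol v2 (a neural network potential). Gas-phase free energy (low modes after Grimme, 1 atm and 298 K) is meant, measured from the path's first minimum, except where stated. The calculation arrives at a barrier that comes to 31.9 kcal/mol. For the step as a whole, it gives a reaction energy of 10.9 kcal/mol between the path's two minima, with the products still together as an ion pair. The barrier comes from a single initial conformer. The potential aims to copy ωB97M-V in def2-TZVPD. The uphill reaction energy belongs to the gas phase. A polar solvent stabilises the ammonium and bromide ions, and there such a ring closure runs downhill.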